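Question: how does `[H]/N=C\C(O)C(N)O` turn into `NCC(O)C(N)=O` in a single step, in which sequence do its bonds change, and how high is the barrier?

Start at the reactant end, where every bond still stands as drawn. With labels the reactant is `[H]/[N:7]=[CH:2]\C(O)[CH:8](N)[OH:1]`. C8 carries an amino group, the hydrogen H8 and the hydroxyl oxygen O1, which holds H1. One carbon further along the chain, a carbon that bears a hydroxyl group of its own, comes C2, joined by a double bond to N7. The product is `N[C:8](C(O)[CH2:2][NH2:7])=[O:1]`. Reading the two structures against each other gives the bonds that change. Two hydrogens move. H8 leaves C8 and goes to C2: C8-H8 breaks and C2-H8 forms. H1 leaves O1 and goes to N7: O1-H1 breaks and N7-H1 forms. C8-O1 rises to a double bond, and C2-N7 drops to a single bond. The result is an amide at C8 and an amine at C2 and N7. The reacting atoms C8, H8, C2, N7, H1 and O1 form a ring of six atoms at the transition state.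

Three things are open. Do the two hydrogens travel at once, or one and then the other? Where on the path does the transition state lie? How high is the barrier?

Two conventions are needed for what comes next. In all that follows by bond order is meant the Wiberg bond order in the IAO basis, by charge the IAO charge. For the energies, the level is B3LYP-D3(BJ)/def2-SVP in the gas phase and the energies are given in electronic energy, unless something else is named; a barrier is counted from the minimum at the reactant end of the path.

Look now at the two hydrogens on the way up, each between the atom it leaves and the atom it goes to. The calculation finds that at 23% of the stretch of the path in which the bonds change the electronic energy at B3LYP-D3(BJ)/def2-SVP in the gas phase is 43.6 kcal/mol above the minimum at the reactant end of the path, with C2-H8 at 1.65 Å (bond order 0.18), N7-H1 at 1.83 Å (0.07), C8-H8 at 1.30 Å (0.68), O1-H1 at 0.99 Å (0.78).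

The next thing to locate is the top of the path. In the calculation the transition state comes at 42% of the stretch of the path in which the bonds change. The height of that top is a 54.4 kcal/mol barrier in electronic energy above the minimum at the reactant end of the path at B3LYP-D3(BJ)/def2-SVP in the gas phase. On the same geometries the second level yields a 60.3 kcal/mol barrier in electronic energy above the minimum at the reactant end of the path at ωB97M-V/def2-TZVP//B3LYP-D3(BJ)/def2-SVP in the gas phase.

Now to the sequence of the two transfers. For the hydrogen on carbon against the hydrogen on oxygen, along the path C8-H8 changes before O1-H1. For the two new bonds, along the path C2-H8 changes before N7-H1. The midpoints of the changes place this on the path: C8-H8 reaches half of its change at 36% of the stretch of the path in which the bonds change, and O1-H1 reaches half of its change at 70% of that stretch.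

What remains is the product end, where the four distances around H8 and H1 are again the thing to look at. The computed path shows that at 96% of the stretch of the path in which the bonds change the electronic energy at B3LYP-D3(BJ)/def2-SVP in the gas phase is 9.1 kcal/mol below the minimum at the reactant end of the path, with C2-H8 at 1.11 Å (bond order 0.92), N7-H1 at 1.07 Å (0.79), C8-H8 at 2.07 Å (0.02), O1-H1 at 1.62 Å (0.12).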